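Which bond forms and which breaks in this step, `[Pd+:2]([c:3]1c(cc(c(OC)c1)NCC(=O)N1CCN(C(C=C)=O)CC1)C(F)(F)F)(<-[P:1](C(C)(C)C)(C(C)(C)C)C(C)(C)C)<-[OH:5][B-:4](O)([c:6]1cccs1)O>>[Pd:2]([c:3]1cc(OC)c(NCC(N2CCN(C(C=C)=O)CC2)=O)cc1C(F)(F)F)(<-[P:1](C(C)(C)C)(C(C)(C)C)C(C)(C)C)(<-[OH:5][B:4](O)O)[c:6]1sccc1`? C6 leaves B4 for Pd2. What happens here is the transmetalation of an aryl boronate to palladium. Pd2 carries the aryl ring at C3, with its methoxy, trifluoromethyl and amide side groups, and B4 holds the thienyl ring at C6 and its hydroxy groups, among them O5, which donates to Pd2. The source of both geometries and energies is the neural network potential OrbMol v2. At the start C6 is bound to B4 and already reaches the fourth site on Pd2. P1 belongs to tri-tert-butylphosphine.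

The forecaster saw a cationic palladium with a weakly filled fourth site and a ring of palladium, oxygen, boron and carbon already assembled, and judged that little reorganisation was needed. It took the electron-rich thienyl carbon for a nucleophile held to boron by a long, polarised bond, facing a palladium left electrophilic by the aryl ring, which it called electron-poor, probably wrongly, as that ring bears amino and methoxy donors against its one trifluoromethyl group. The main motion, it reasoned, was a slide of that carbon onto palladium as the ring tilted upright and boron flattened. It priced the barrier low, mostly the cost of stretching the bond from carbon to boron and turning the ring against the tert-butyl groups. It then saw charge separation collapse as a cation and anion pair became a neutral palladium diorganyl carrying a weakly held boric acid, with a strong sigma bond replacing a weak bond. It predicted a strongly exothermic step, tempered by the strong phosphine opposite the new carbon ligand and by the weak oxygen donor. It placed the saddle point early to central, with the forming bond already short and the breaking bond stretched only moderately.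

Now for the calculated path. Values are gas-phase electronic energy, counted from the first minimum, unless noted. The path crosses a 9.9 kcal/mol barrier in electronic energy. The path started from a single starting conformer. The guess for the barrier in electronic energy, 7.0 kcal/mol, was 2.9 kcal/mol too low. The calculation also lists 8.8 kcal/mol as the free energy of activation at 298 K (Grimme's treatment of low modes). The end lies 3.6 kcal/mol below the start in electronic energy, and in free energy at 298 K the end lies at -5.4 kcal/mol against the start. For the end minus the start in electronic energy the forecast came to -14.0 kcal/mol, 10.4 kcal/mol too low. The path also gives 13.5 kcal/mol in electronic energy for the reverse step. This is a single step of the cycle, from a complex taken as formed.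

At the transition state C6 stands opposite P1, and O5 opposite C3. Pd2-C6 is 2.37 Å before the step, 2.13 Å in the transition structure and 2.02 Å after the step. The forecast of 2.20 Å for the forming bond at the saddle point proved 0.07 Å too long. Before the step C6-B4 is 1.64 Å, at the transition state 1.97 Å. On the breaking bond at the transition state the forecaster gave 1.85 Å, which is 0.12 Å too short. The potential imitates ωB97M-V in def2-TZVPD. Pd2-C3 goes from 1.98 Å through 1.99 Å in the transition structure to 1.99 Å. The total of the angles between the oxygens at B4 reads 341° at the transition state, against 330° before the step and 360° after the step. B4-O5 stands at 1.48 Å at the transition state, against 1.54 Å before the step and 1.40 Å after the step. The angle C6-Pd2-O5 reads 76° at the saddle point, against 67° before the step and 82° after the step.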